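`O/[N:9]=[C:2](/O)[C:5](=[O:6])[NH2:4]`

Student: How far does the computed barrier of this rearrangement differ from one level of theory to another?

Tutor: Begin with the bonds. N4-N9 forms and C5-N4 breaks. Those are the one bond to be made and the one to be lost, and you can read both off the labelled reaction, `O/[N:9]=[C:2](/O)[C:5](=[O:6])[NH2:4]>>O[N:9]([C:2](O)=[C:5]=[O:6])[NH2:4]`. In the reactant `[NH2:4][C:5](=[O:6])/[C:2](O)=[N:9]\O` the amino nitrogen N4 is attached to the carbonyl carbon C5, which is attached to C2, and C2 carries a double bond to N9. In the product `[NH2:4][N:9](O)[C:2](O)=[C:5]=[O:6]` the amino group stands on N9. As drawn, C2-N9 drops to a single bond and C2-C5 rises to a double bond, while C5 keeps its double bond to O6. The amino group thus moves across from C5 to N9, past C2.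

At the saddle point, four of the five labelled atoms form a ring, and one of the changing bonds lies outside that ring.

The saddle point and the minima on both sides of it were optimised at B3LYP-D3(BJ)/def2-SVP. Every other level named below is a single point on those geometries.

What is open, then? How high is the barrier at the level of the geometries? What does each of the other levels give for it? And what about the reaction energy?

A word on conventions before any energy: barriers are counted from the minimum at the reactant end of the path; unless something else is named they are given in electronic energy, in the gas phase, at B3LYP-D3(BJ)/def2-SVP.

Now the barriers. In the calculation, on the geometries optimised at B3LYP-D3(BJ)/def2-SVP, the saddle point's and those of the minima on both sides, the barrier in electronic energy above the minimum at the reactant end of the path in the gas phase comes to 95.9 kcal/mol at B3LYP-D3(BJ)/def2-SVP, 95.9 kcal/mol at B3LYP/def2-SVP and 98.7 kcal/mol at M06-2X/def2-TZVP.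

The reaction energies come next, in the same order of levels. The level of the geometries yields a 64.4 kcal/mol reaction energy in electronic energy between the minima at the two ends of the path at B3LYP-D3(BJ)/def2-SVP in the gas phase. The second level has a 64.4 kcal/mol reaction energy in electronic energy between the minima at the two ends of the path at B3LYP/def2-SVP//B3LYP-D3(BJ)/def2-SVP in the gas phase. The third level has a 62.3 kcal/mol reaction energy in electronic energy between the minima at the two ends of the path at M06-2X/def2-TZVP//B3LYP-D3(BJ)/def2-SVP in the gas phase.

That leaves the shifts of the barrier against the level of the geometries. For this saddle point, going from B3LYP-D3(BJ)/def2-SVP to B3LYP/def2-SVP//B3LYP-D3(BJ)/def2-SVP, in electronic energy in the gas phase, moves the barrier, counted from the minimum at the reactant end of the path, by 0.0 kcal/mol, which counts as about the same. Then, going from B3LYP-D3(BJ)/def2-SVP to M06-2X/def2-TZVP//B3LYP-D3(BJ)/def2-SVP, in electronic energy in the gas phase, raises the barrier, counted from the minimum at the reactant end of the path, by 2.8 kcal/mol.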